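The difluoromethyl member is drawn as `O=[c:6]1[o:4][n:2][c:3](-[c:9]2ccc(C(F)F)cc2)[o:7]1>>O=[C:6]=[O:4].FC(F)c1cc[c:9]([N:2]=[C:3]=[O:7])cc1`, and the isopropyl member as `CC(C)c1cc[c:9](-[c:3]2[n:2][o:4][c:6](=O)[o:7]2)cc1>>CC(C)c1cc[c:9]([N:2]=[C:3]=[O:7])cc1.O=[C:6]=[O:4]`.

The pair shown is made of two reactions of a single class: each time, from left to right as drawn, a loss of carbon dioxide from a dioxazolone to an isocyanate (the Lossen type).

Both members start from a five-membered dioxazolone ring joined through one ring carbon to a para-substituted benzene ring, and both end in two separate molecules, carbon dioxide and an aryl isocyanate. The left-hand side of each reaction is a single molecule. In its ring, C3 carries the aryl carbon C9 and is bonded to N2 and O7, N2 is bonded to O4, and C6 links O4 and O7 and carries a carbonyl oxygen. On the right-hand side, C6, O4 and that carbonyl oxygen make up the carbon dioxide, while N2, C3 and O7 make up the isocyanate chain, attached to the benzene ring through N2. In both members, C9-N2 is the new bond. C9-C3 breaks, N2-O4 breaks and C6-O7 breaks. C3-O7 rises to a double bond, and O4-C6 rises to a double bond. The one group changed is the substituent on the benzene ring: a difluoromethyl group in the difluoromethyl member, an isopropyl group in the isopropyl member. Its position is further off from the bonds that change: on both sides it is attached to the ring carbon para to C9, three ring bonds from C9.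

Two reaction energies within 1.0 kcal/mol of each other are too close to call; otherwise the more negative one is named as the lower; gas phase and electronic energy are common to the four reaction energies; at neither level is a structure relaxed again: reactants and products stand as optimised at B3LYP-D3(BJ)/def2-SVP; both reaction energies are defined alike: the difference between the separate, relaxed molecules of the two sides, with the left-hand side subtracted.

At B3LYP/def2-SVP, -45.2 kcal/mol is computed as the reaction energy of the difluoromethyl member, -43.8 kcal/mol as that of the isopropyl member; the difference comes to 1.4 kcal/mol, and the lower value belongs to the difluoromethyl member.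

The reaction energies at B3LYP-D3(BJ)/def2-SVP are -41.7 kcal/mol (the difluoromethyl member) and -40.3 kcal/mol (the isopropyl member): the difluoromethyl member is lower in reaction energy by 1.4 kcal/mol.

On paper, the isopropyl member's reaction forwards and the difluoromethyl member's backwards add up to an exchange, whose energy is the isopropyl member's reaction energy less the difluoromethyl member's.

As the level changes, the difluoromethyl member's reaction energy shifts by +3.5 kcal/mol, the isopropyl member's by +3.5 kcal/mol; the difference is +1.4 kcal/mol both times: unchanged to the tenth.

Within the class (269 counted pairs from 190 reactions), 0.1 kcal/mol is the median size of a difference's change, 3.5 kcal/mol that of a reaction energy's shift; in eight pairs out of ten the change is 0.3 kcal/mol or less; of 106 pairs with a lower member at B3LYP/def2-SVP, that member is still the lower at B3LYP-D3(BJ)/def2-SVP in 96, the other one in none, and the call is too close in 10; this pair is one of the pairs counted for the class.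

For a pair of the class that was not counted, the difference at B3LYP/def2-SVP is kept as the estimate at B3LYP-D3(BJ)/def2-SVP, with 0.3 kcal/mol either way covering eight cases out of ten; the lower member stays the lower in 96 of 106 pairs that can be ranked; a difference changes by 0.1 kcal/mol in the median, a reaction energy on its own shifts by 3.5 kcal/mol: at least twice as much; the counts compare one setting with the other and give no verdict on either level.

In this pair the difference is the same to the tenth at both settings, within the rule's 0.3 kcal/mol; and the difluoromethyl member keeps the lower reaction energy from B3LYP/def2-SVP to B3LYP-D3(BJ)/def2-SVP.

How often such an estimate holds was counted on some computed cases of the class; for further cases it may hold less often.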